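`F[C:9]([CH:8]=[CH2:4])=[CH2:3].CC1(C)CC(C)(C)[C:1]1=[S:2]`

Fluorine sits on C9 of the diene `F[C:9]([CH:8]=[CH2:4])=[CH2:3]`, an inner carbon next to the methylene end C3; the other methylene end, C4, is attached to C8, which carries one hydrogen. The thiocarbonyl carbon C1 of `CC1(C)CC(C)(C)[C:1]1=[S:2]` stands between two ring carbons, each bearing two methyl groups, and it is double-bonded to the sulfur S2. The product side is one molecule, `CC1(C)CC(C)(C)[C:1]12[CH2:3][C:9](F)=[CH:8][CH2:4][S:2]2`. As drawn, from left to right, this step is a hetero-Diels-Alder reaction of a diene with a thiocarbonyl compound. Two bonds are new on the product side: C3-C1, between the methylene end beside the fluorine-bearing carbon and the thiocarbonyl carbon, and C4-S2, between the other methylene end and the sulfur. No pair of atoms bonded on the reactant side loses its connection. C1-S2 drops to a single bond. C3-C9 and C8-C4 each drop to a single bond, and C9-C8 rises to a double bond, so the fluorine now sits on a doubly bonded carbon. The product carries a six-membered ring with one sulfur atom in it, and that ring shares one carbon with a four-membered carbocycle. The shared carbon is C1, now bonded to both C3 and S2. Geometries, harmonic frequencies and energies are all computed at B3LYP-D3(BJ)/def2-SVP in the gas phase; both reaction energies are taken between the separate, relaxed molecules of the two sides, the reactant side's energy being taken off the product side's; throughout this class two molecules become one; each species counts as an ideal gas at 1 atm, 298.15 K; what is called the entropy term is minus the temperature times the change of entropy: plus where entropy is lost, minus where it is gained. This step's reaction energy: -33.0 kcal/mol in electronic energy, -13.5 kcal/mol in free energy; the correction is +19.5 kcal/mol. Two molecules end as one, so free motion has turned into vibration: the entropy term alone comes to +16.3 kcal/mol; the rest of the correction, +3.2 kcal/mol, is zero-point energy and thermal enthalpy. Leaving the class aside and counting all 30,148 computed steps in which two molecules become one, none larger than 28 non-hydrogen atoms, the corrections have +18.1 kcal/mol as their median, and four in five of them lie from +16.0 kcal/mol to +19.8 kcal/mol; so the rule by the count of molecules reads, for a step of no known class: its electronic reaction energy plus 18.1 kcal/mol, with 2.1 kcal/mol as the margin. The margin is too narrow for some kinds of joining, though, whose correction is only about 15 kcal/mol. In this class by itself 160 steps are counted: a median correction of +17.9 kcal/mol, with four in five from +16.9 kcal/mol to +18.9 kcal/mol; the step told here stands over that range. The reaction energy in free energy of a further step of this class is estimated as its electronic reaction energy plus 17.9 kcal/mol, the margin being 1.0 kcal/mol (that range's widest reach from the median: at least four in five of the counted corrections are inside that margin); the margins told here describe the correction's spread, not the reaction energy's accuracy. On this step, by the count of molecules alone, -33.0 kcal/mol plus 18.1 kcal/mol gives -14.9 kcal/mol, which lies 1.4 kcal/mol from the computed -13.5 kcal/mol: inside the count's margin of 2.1 kcal/mol. The class's rule on this step: -33.0 kcal/mol plus 17.9 kcal/mol gives -15.1 kcal/mol, which lies 1.6 kcal/mol from the computed -13.5 kcal/mol, outside the class's margin of 1.0 kcal/mol; here the rule by the count of molecules comes nearer.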